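Let us look at what we have drawn on the board: `O=c1o[cH:6][cH:4][cH:2][cH:1]1.CN(C)C(=O)[CH:9]=[CH2:5]>>CN(C)C(=O)[C@H:9]1[C@H:6]2OC(=O)[C@H:1]([CH:2]=[CH:4]2)[CH2:5]1`. On the ring `O=c1[cH:1][cH:2][cH:4][cH:6]o1` the reacting ends are C1, next to the ring carbonyl carbon, and C6, next to the ring oxygen, with C2 and C4 standing between them. The partner is an alkene with a bare methylene end at C5, and C9 carries the one group we change. In `[CH2:5]=[CH:9]C(=O)N(C)C` that group is dimethylcarbamoyl, and in `[CH2:5]=[CH:9]C1CC1` it is cyclopropyl. Two bonds form, C1-C5 and C6-C9. The change sits directly on an atom that gains a bond.

What should the group do to the barrier? The forecaster reasoned that the ring would act as an electron-poor diene. It reasoned that the amide group would lower the empty orbital of the alkene. The cyclopropyl group was thought to be a weak donor with no acceptor conjugation. The forecaster concluded that the dimethylcarbamoyl member would have the lower barrier. It expected a moderate advantage because the nitrogen lone pair would soften the amide as an acceptor.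

Energies are given in electronic energy at ωB97M-V/def2-TZVP//B3LYP-D3(BJ)/def2-SVP in the gas phase, unless something else is named, and a barrier is counted from the separated molecules. Now the two barriers: the blind forecast that the dimethylcarbamoyl member would have the lower barrier holds: the barrier in electronic energy above the separated molecules at ωB97M-V/def2-TZVP//B3LYP-D3(BJ)/def2-SVP in the gas phase for the cyclopropyl member, 21.5 kcal/mol, is higher than that for the dimethylcarbamoyl member, 19.1 kcal/mol. The blind forecast of 3.0 kcal/mol for the gap by which the dimethylcarbamoyl member would lie below the other, both barriers taken in electronic energy above the separated molecules at ωB97M-V/def2-TZVP//B3LYP-D3(BJ)/def2-SVP in the gas phase, came out 0.6 kcal/mol too large, which counts as a hit. In the calculation, the barrier in electronic energy above the separated molecules at ωB97M-V/def2-TZVP//B3LYP-D3(BJ)/def2-SVP in the gas phase of the dimethylcarbamoyl member lies 2.4 kcal/mol below that of the cyclopropyl member. Beside that stands a second pair of barriers: the barrier in electronic energy above the separated molecules at B3LYP-D3(BJ)/def2-SVP in the gas phase for the dimethylcarbamoyl member, 14.3 kcal/mol, is lower than that for the cyclopropyl member, 17.6 kcal/mol.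

Let us turn to the saddle points. The group stands on C9. We ask next about C6-C9. C6-C9 at the transition state of the dimethylcarbamoyl member, 2.28 Å, is longer than that bond at the transition state of the cyclopropyl member, 2.20 Å. Then we turn to C1-C5, the new bond at the methylene end of the alkene. C1-C5 at the transition state of the cyclopropyl member, 2.21 Å, is longer than that bond at the transition state of the dimethylcarbamoyl member, 2.13 Å. Now we read each member on its own. C1-C5 at the transition state of the dimethylcarbamoyl member, 2.13 Å, is shorter than C6-C9, 2.28 Å. C1-C5 at the transition state of the cyclopropyl member, 2.21 Å, and C6-C9, 2.20 Å, are about the same.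

How far have the bonds come? By bond order is meant the Wiberg bond order in the IAO basis, at B3LYP-D3(BJ)/def2-SVP. The mean share of their change in bond order that the two forming bonds have made at the transition state of the cyclopropyl member, 40%, and that at the transition state of the dimethylcarbamoyl member, 40%, are about the same. C1-C5 and C6-C9 are about equally far along at the transition state of the cyclopropyl member. How evenly do the two bonds change? The synchronicity at the transition state of the cyclopropyl member, 0.99, is larger than that at the transition state of the dimethylcarbamoyl member, 0.88. As for the place of the saddle point on the path, the transition state is early in both members.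

And where does the step end? The reaction energy in electronic energy between the separate, relaxed molecules of the two sides at ωB97M-V/def2-TZVP//B3LYP-D3(BJ)/def2-SVP in the gas phase for the cyclopropyl member, -30.5 kcal/mol, and that for the dimethylcarbamoyl member, -30.0 kcal/mol, are about the same.

And the C6-C9 distance at the transition state, set beside the barrier?

In this pair the lower barrier in electronic energy above the separated molecules at ωB97M-V/def2-TZVP//B3LYP-D3(BJ)/def2-SVP in the gas phase goes with the longer C6-C9 distance at the transition state.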